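Which groups sit on and next to the reacting atoms in `CCC(=O)[C:5]1=[C:9](F)[C:8](=[O:4])[C:10](=[O:3])[O:2]1>>CCC(=O)[C:5]([C:9](F)=[C:8]=[O:4])=[O:2].[C-:10]#[O+:3]`? C10 bears the carbonyl oxygen O3 and is joined to the ring oxygen O2 and to C8. C8 bears a second carbonyl oxygen, O4, and is joined to C9, which bears the fluorine. C5, the other ring neighbour of O2, bears the propanoyl group. The ring of the reactant has five atoms.

What does the drawing say happens? The step drawn here, read from left to right, is a loss of carbon monoxide from a furan-2,3-dione to an alpha-oxoketene. The bonds O2-C10 and C10-C8 break. C10 leaves with O3 as `[C-]#[O+]`, and the rest opens to `CCC(=O)C(=O)C(F)=C=O`.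

What would one expect from the structures alone? Both ring bonds of C10 should go in one asynchronous event, with the weaker C10-C8 bond leading. The forecaster reasoned that developing ketene character would stabilise the remaining fragment and hold the barrier down. Relief of two carbonyls side by side in a small ring should help pay for the two lost bonds, and the strong triple bond of the leaving molecule should pay for the rest. Still, the forecaster expected the reaction to end uphill, since two bonds would be traded for one very stable diatomic.

How high is the saddle point? What follows is electronic energy at ωB97M-V/def2-TZVP on geometries from B3LYP-D3(BJ)/def2-SVP in the gas phase, with each barrier counted from the reactant at its lowest located minimum, wherever nothing else is named. The calculation gives a barrier of 31.7 kcal/mol at ωB97M-V/def2-TZVP//B3LYP-D3(BJ)/def2-SVP in the gas phase, in electronic energy, above the reactant at its lowest located minimum. The blind forecast of 31.0 kcal/mol for the barrier in electronic energy above the reactant at its lowest located minimum at ωB97M-V/def2-TZVP//B3LYP-D3(BJ)/def2-SVP in the gas phase was 0.7 kcal/mol too low, which counts as a hit.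

What becomes of that figure in other kinds of energy? With zero-point energy included, the count comes to a barrier of 28.6 kcal/mol at ωB97M-V/def2-TZVP//B3LYP-D3(BJ)/def2-SVP in the gas phase, in electronic energy with zero-point energy, above the reactant at its lowest located minimum. Enthalpy brings a barrier of 29.4 kcal/mol at ωB97M-V/def2-TZVP//B3LYP-D3(BJ)/def2-SVP in the gas phase, in enthalpy, above the reactant at its lowest located minimum. The harmonic treatment of free energy yields a barrier of 27.0 kcal/mol at ωB97M-V/def2-TZVP//B3LYP-D3(BJ)/def2-SVP in the gas phase, in free energy (harmonic, 1 atm), above the reactant at its lowest located minimum.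

The treatment of low modes after Grimme gives each vibration an entropy between that of a harmonic oscillator and that of a free rotor, closer to the rotor the softer the vibration, while zero-point energy and enthalpy stay harmonic. That treatment yields a barrier of 27.5 kcal/mol at ωB97M-V/def2-TZVP//B3LYP-D3(BJ)/def2-SVP in the gas phase, in free energy (low modes after Grimme, 1 atm), above the reactant at its lowest located minimum.

What does the standard state do? The harmonic route now gives a barrier of 27.0 kcal/mol at ωB97M-V/def2-TZVP//B3LYP-D3(BJ)/def2-SVP in the gas phase, in free energy (harmonic, 1 M), above the reactant at its lowest located minimum. The route with soft modes gives a barrier of 27.5 kcal/mol at ωB97M-V/def2-TZVP//B3LYP-D3(BJ)/def2-SVP in the gas phase, in free energy (low modes after Grimme, 1 M), above the reactant at its lowest located minimum.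

Where does the count start? The path has a starting minimum of its own, and from it the calculation finds a barrier of 31.7 kcal/mol at ωB97M-V/def2-TZVP//B3LYP-D3(BJ)/def2-SVP in the gas phase, in electronic energy, above the minimum at the reactant end of the path.

Where does the step lead? The step shows a reaction energy of 19.7 kcal/mol at ωB97M-V/def2-TZVP//B3LYP-D3(BJ)/def2-SVP in the gas phase, in electronic energy, between the minima at the two ends of the path. It also shows a reaction energy of 26.2 kcal/mol at B3LYP-D3(BJ)/def2-SVP in the gas phase, in electronic energy, between the minima at the two ends of the path. The calculation also has a reaction energy of 15.2 kcal/mol at ωB97M-V/def2-TZVP//B3LYP-D3(BJ)/def2-SVP in the gas phase, in electronic energy, between the separate, relaxed molecules of the two sides. The blind forecast of 7.0 kcal/mol for the reaction energy in electronic energy between the separate, relaxed molecules of the two sides at ωB97M-V/def2-TZVP//B3LYP-D3(BJ)/def2-SVP in the gas phase was 8.2 kcal/mol too low.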